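`Br/[CH:2]=[CH:5]/[CH:7]=[CH2:8].Fc1cc(F)cc(C[CH:6]=[O:3])c1`

The ring to keep in view has six atoms, C2, C5, C7, C8, C6 and O3, and they sit in this reaction: `Br/[CH:2]=[CH:5]/[CH:7]=[CH2:8].Fc1cc(F)cc(C[CH:6]=[O:3])c1>>Fc1cc(F)cc(C[C@@H:6]2[CH2:8][CH:7]=[CH:5][C@@H:2](Br)[O:3]2)c1`. As drawn, from left to right, this step is a hetero-Diels-Alder reaction of a diene with a heterodienophile. Reading the drawing: C2 carries the bromine, and C6 carries the methylene group with the difluorophenyl ring. Two bonds form, C8-C6 and C2-O3. C6-O3 drops to a single bond, C8-C7 and C5-C2 drop to single bonds, and C7-C5 rises to a double bond. The shape of the transition state is exo.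

One saddle point, then, but how high is it? Which number counts as the barrier once the kind of energy changes? And where does the count start?

Here the level is ωB97M-V/def2-TZVP//B3LYP-D3(BJ)/def2-SVP in the gas phase, energies are told in electronic energy and a barrier is measured from the separated molecules, save where something else is named. On that convention the step has a barrier of 23.1 kcal/mol above the separated molecules, in electronic energy at ωB97M-V/def2-TZVP//B3LYP-D3(BJ)/def2-SVP in the gas phase.

Now I go through the kinds of energy, one at a time. Zero-point energy comes in next, and the step shows a barrier of 25.4 kcal/mol above the separated molecules, in electronic energy with zero-point energy at ωB97M-V/def2-TZVP//B3LYP-D3(BJ)/def2-SVP in the gas phase. Enthalpy is the following entry, with a barrier of 24.3 kcal/mol above the separated molecules, in enthalpy at ωB97M-V/def2-TZVP//B3LYP-D3(BJ)/def2-SVP in the gas phase. Harmonic free energy brings a barrier of 39.8 kcal/mol above the separated molecules, in free energy (harmonic, 1 atm) at ωB97M-V/def2-TZVP//B3LYP-D3(BJ)/def2-SVP in the gas phase.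

Note for later: the treatment of low modes after Grimme gives each vibration an entropy between that of a harmonic oscillator and that of a free rotor, closer to the rotor the softer the vibration, while zero-point energy and enthalpy stay harmonic. With that treatment the step shows a barrier of 40.6 kcal/mol above the separated molecules, in free energy (low modes after Grimme, 1 atm) at ωB97M-V/def2-TZVP//B3LYP-D3(BJ)/def2-SVP in the gas phase.

The standard state is the last switch on this list. The harmonic treatment then has a barrier of 37.9 kcal/mol above the separated molecules, in free energy (harmonic, 1 M) at ωB97M-V/def2-TZVP//B3LYP-D3(BJ)/def2-SVP in the gas phase. The Grimme treatment has a barrier of 38.7 kcal/mol above the separated molecules, in free energy (low modes after Grimme, 1 M) at ωB97M-V/def2-TZVP//B3LYP-D3(BJ)/def2-SVP in the gas phase.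

All of these start from the separated molecules. From the minimum at the reactant end of the path the calculation has a barrier of 27.9 kcal/mol above the complex of the two partners, in electronic energy at ωB97M-V/def2-TZVP//B3LYP-D3(BJ)/def2-SVP in the gas phase. The same zero in the Grimme treatment gives a barrier of 31.9 kcal/mol above the complex of the two partners, in free energy (low modes after Grimme, 1 M) at ωB97M-V/def2-TZVP//B3LYP-D3(BJ)/def2-SVP in the gas phase. How far apart do the two zeros lie? Counted from the complex of the two partners the barrier in electronic energy at B3LYP-D3(BJ)/def2-SVP in the gas phase is 6.7 kcal/mol higher than counted from the separated molecules. One caution: in a basis of this size each partner borrows the other's basis functions once the two are close, which lowers the complex and the transition state by a few kcal/mol against the separated molecules (basis-set superposition).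

Last, where the step leads. The path ends with a reaction energy that comes to -29.0 kcal/mol between the minima at the two ends of the path, in electronic energy at B3LYP-D3(BJ)/def2-SVP in the gas phase. The step has a reaction energy that comes to -30.1 kcal/mol between the minima at the two ends of the path, in electronic energy at ωB97M-V/def2-TZVP//B3LYP-D3(BJ)/def2-SVP in the gas phase.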